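The two reactions are `C[C@H:7]([C:2](CC#N)=[O:1])[Si:5](C)(C)C>>C/[CH:7]=[C:2](\CC#N)[O:1][Si:5](C)(C)C` for the cyanomethyl member and `CCC(=O)[C:2](=[O:1])[C@@H:7](C)[Si:5](C)(C)C>>CCC(=O)/[C:2]([O:1][Si:5](C)(C)C)=[CH:7]\C` for the propanoyl member. One class holds both reactions shown: taken from left to right as drawn, either one is a 1,3-shift of a silyl group from carbon to oxygen.

Both reactions start from a ketone in which C2 carries the carbonyl oxygen O1 and is bonded to C7, a stereocentre bearing a methyl group, a hydrogen and the trimethylsilyl group through its silicon atom Si5. Both end in a silyl enol ether. Between the two sides Si5-O1 forms and Si5-C7 breaks, C7-C2 rises to a double bond, and C2-O1 drops to a single bond. On the right-hand side C7 is an alkene carbon and no stereocentre. The one group that is changed stands on C2: the cyanomethyl member has a cyanomethyl group there, the propanoyl member a propanoyl group. On each side it sits on C2 itself, an atom whose bonds change, and next to O1 and C7. Si5 lies further off: the group and Si5 are separated by C2 and C7 on the left-hand side, by C2 and O1 on the right-hand side. In the cyanomethyl member a methylene carbon links C2 to the cyano group; in the propanoyl member the carbonyl carbon of the group is bonded to C2 directly.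

Both reaction energies are defined alike: the difference between the reactant and the product, each at its lowest located minimum, with the left-hand side subtracted; two reaction energies within 1.0 kcal/mol of each other are too close to call; otherwise the more negative one is named as the lower; the level B3LYP-D3(BJ)/def2-SVP and electronic energy are common to the four reaction energies; the structures of reactants and products were optimised once, in the gas phase, and both media use them. In the gas phase the cyanomethyl member shows a reaction energy of -9.4 kcal/mol, the propanoyl member one of -10.6 kcal/mol: a difference of 1.2 kcal/mol, and the propanoyl member lies lower. Taken in a conductor-like polarizable continuum model of acetonitrile, the reaction energy is -8.0 kcal/mol in the cyanomethyl member's case and -9.9 kcal/mol in the propanoyl member's; the two differ by 1.9 kcal/mol, with the propanoyl member the lower. The difference, the propanoyl member's reaction energy less the cyanomethyl member's, is what a formal exchange would cost or give: the propanoyl member's reaction forwards together with the cyanomethyl member's backwards. On going from the gas phase to the conductor-like model of acetonitrile the reaction energy of the cyanomethyl member shifts by +1.4 kcal/mol, the one of the propanoyl member by +0.7 kcal/mol; the difference was -1.2 kcal/mol and becomes -1.9 kcal/mol: a change of 0.7 kcal/mol. Within the class (196 counted pairs from 185 reactions), a pair's difference changes by a median of 0.4 kcal/mol, against 1.9 kcal/mol for a reaction energy alone, both as sizes; in eight pairs out of ten the change is 0.7 kcal/mol or less; a lower member is named in the gas phase in 145 pairs; in the conductor-like model of acetonitrile that member stays lower in 135, gives way in none, and the call is too close in 10; that count includes this pair. For one more pair from the class, take the difference as it stands in the gas phase and use that value in the conductor-like model of acetonitrile: eight pairs out of ten stay within 0.7 kcal/mol; the ranking is kept in 135 of 145 ranked pairs; one reaction energy alone shifts by 1.9 kcal/mol in the median, at least double the 0.4 kcal/mol of a difference; what is measured is the change of medium, not the error of the continuum model. The rule, applied to this pair, misses by 0.7 kcal/mol, within the 0.7 kcal/mol allowed; the ranking is the same both times: the propanoyl member lies lower in the gas phase and in the conductor-like model of acetonitrile.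

How often such an estimate holds was counted on some computed cases of the class; for further cases it may hold less often.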